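The chloro member: `Cl[C:4]([CH:7]=[C:5]=[O:1])=[O:2].C[C:10](CF)=[O:3]>>C[C@:10]1(CF)[O:2][C:4](Cl)=[CH:7][C:5](=[O:1])[O:3]1`. The trifluoromethyl member: `FC(F)(F)[C:4]([CH:7]=[C:5]=[O:1])=[O:2].C[C:10](CF)=[O:3]>>C[C@@:10]1(CF)[O:2][C:4](C(F)(F)F)=[CH:7][C:5](=[O:1])[O:3]1`.

The pair shown is made of two reactions of a single class: from left to right as drawn, a [4+2] cycloaddition of an alpha-oxoketene with a carbonyl compound to a 1,3-dioxin-4-one each time.

Both members start from the same ketone, whose carbonyl carbon C10 carries a methyl group and a fluoromethyl group and whose carbonyl oxygen is O3. Its partner on the left-hand side of each reaction is an alpha-oxoketene, in which C5 is double-bonded to both O1 and C7, and C7 is singly bonded to the acyl carbon C4 with its carbonyl oxygen O2. The right-hand side of each reaction is a single molecule with a six-membered ring that holds two oxygen atoms. That ring runs from C10 through O2, C4, C7 and C5 to O3 and back to C10. The right-hand side has two bonds that the left-hand side lacks: O2-C10 forms and C5-O3 forms. No two atoms bonded on the left-hand side are parted on the right-hand side: C10-O3, O2-C4 and C7-C5 each drops to a single bond, and C4-C7 rises to a double bond. The one group that is changed stands on C4: a chlorine atom in the chloro member, a trifluoromethyl group in the trifluoromethyl member. On the left-hand side it sits on the acyl carbon, on the right-hand side on a ring carbon; on both sides that carbon is an atom whose bonds change, and it is next to O2, one end of the new bond O2-C10.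

Which member has the lower, that is the more negative, reaction energy is said only for differences above 1.0 kcal/mol; right-hand side less left-hand side, taken between the separate, relaxed molecules of the two sides: that is either member's reaction energy; the level B3LYP-D3(BJ)/def2-SVP and electronic energy are common to the four reaction energies; reactants and products keep their gas-phase structures, and the solvent model is applied to these in a single-point calculation.

In the gas phase, -19.1 kcal/mol is computed as the reaction energy of the chloro member, -29.9 kcal/mol as that of the trifluoromethyl member, so that the trifluoromethyl member lies 10.8 kcal/mol lower.

For the reaction energy in a conductor-like polarizable continuum model of toluene the calculation returns -17.9 kcal/mol for the chloro member and -28.4 kcal/mol for the trifluoromethyl member, so that the trifluoromethyl member lies 10.5 kcal/mol lower.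

On paper, the trifluoromethyl member's reaction forwards and the chloro member's backwards add up to an exchange, whose energy is the trifluoromethyl member's reaction energy less the chloro member's.

The shifts from the gas phase to the conductor-like model of toluene are +1.2 kcal/mol (the chloro member) and +1.5 kcal/mol (the trifluoromethyl member): the difference goes from -10.8 kcal/mol to -10.5 kcal/mol, a change of 0.3 kcal/mol.

For 824 pairs from 468 reactions of the class, 0.3 kcal/mol is the median size of a difference's change, 0.9 kcal/mol that of a reaction energy's shift; in eight pairs out of ten the change is 0.6 kcal/mol or less; a lower member is named in the gas phase in 551 pairs; in the conductor-like model of toluene that member stays lower in 524, gives way in none, and the call is too close in 27; that count includes this pair.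

On a further pair from this class, the difference in the gas phase is kept as the estimate in the conductor-like model of toluene, with 0.6 kcal/mol either way covering eight cases out of ten; the ranking is kept in 524 of 551 ranked pairs; single reaction energies are shifted at least twice as much, 0.9 kcal/mol against 0.3 kcal/mol in the median; the counts compare one setting with the other and give no verdict on the continuum model.

For this pair the rule is off by 0.3 kcal/mol, a miss within the 0.6 kcal/mol that covers eight pairs in ten; the ranking is the same both times: the trifluoromethyl member lies lower in the gas phase and in the conductor-like model of toluene.

How often such an estimate holds was counted on some computed cases of the class; for further cases it may hold less often.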